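`CC(=O)[C@@H:8]([CH:4]=[CH2:5])[O:6][C:9](C)=[CH2:1]>>CC(=O)/[CH:8]=[CH:4]\[CH2:5][CH2:1][C:9](C)=[O:6]`

`CC(C)(C)[C@H:8]([CH:4]=[CH2:5])[O:6][C:9](C)=[CH2:1]>>CC(C)(C)/[CH:8]=[CH:4]\[CH2:5][CH2:1][C:9](C)=[O:6]`

Each of the two reactions drawn here, read from left to right, is a Claisen-type [3,3]-sigmatropic rearrangement of an allyl vinyl or allyl aryl ether, sulfide or amine.

What stays the same in both reactions is the chain of six atoms that reacts. Each reactant is an open-chain ether in which O6 links two carbons. On one side stands C9, which carries a methyl group and a double bond to the methylene end C1. On the other side stands C8, which carries one hydrogen and a vinyl group made up of C4 and its methylene end C5. In both the acetyl member and the tert-butyl member, C1-C5 forms and O6-C8 breaks. C9-O6 rises to a double bond, as does C8-C4, while C1-C9 and C4-C5 each drop to a single bond. The one group that is changed stands directly on C8, an atom at which a bond breaks: an acetyl group in the acetyl member, a tert-butyl group in the tert-butyl member. Each product is an open-chain methyl ketone, with its carbonyl group at C9 and O6. Its chain runs through C1 and C5 to the double bond C8-C4, and the changed group and C5 stand on the same side of that double bond. The acetyl member's product therefore holds two ketone groups.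

Which barrier is the lower is said only for gaps over 1.0 kcal/mol; both members' barriers are counted from the reactant at its lowest located minimum; the energies at both levels rest on the geometries optimised at B3LYP-D3(BJ)/def2-SVP; the barriers are told in electronic energy, in the gas phase. The members are compared by their boat transition states, and the chair ones are left out. At M06-2X/def2-TZVP the barrier is 35.7 kcal/mol for the acetyl member and 40.3 kcal/mol for the tert-butyl member; the acetyl member's is the lower by 4.6 kcal/mol. For the acetyl member the barrier at ωB97M-V/def2-TZVP is 34.3 kcal/mol, for the tert-butyl member it is 39.2 kcal/mol; between the two lies a gap of 4.9 kcal/mol, the acetyl member being the lower. Going from M06-2X/def2-TZVP to ωB97M-V/def2-TZVP, the barrier of the acetyl member moves by -1.4 kcal/mol, that of the tert-butyl member by -1.1 kcal/mol; the gap, the tert-butyl member's barrier less the acetyl member's, goes from +4.6 kcal/mol to +4.9 kcal/mol: a move of 0.3 kcal/mol. Taking the counted pairs of the class together, 1,459 pairs of 1,490 reactions, barriers move by 1.2 kcal/mol in the median, gaps by 0.2 kcal/mol, each taken without its sign; in eight of ten pairs the gap moves by 0.4 kcal/mol at most; 820 of the pairs have a gap that is called at M06-2X/def2-TZVP: at ωB97M-V/def2-TZVP the order is kept in 753 of these, turned round in none and too close to call in 67; the count holds this pair too. Turning to a further pair of the class, what the gap is at M06-2X/def2-TZVP serves as the estimate at ωB97M-V/def2-TZVP, and 0.4 kcal/mol is what eight of ten keep within; the barriers themselves move at least twice as far: 1.2 kcal/mol in the median against 0.2 kcal/mol; these numbers leave aside how near either level comes to the truth. With 0.3 kcal/mol, the move of this pair's gap lies within the 0.4 kcal/mol that eight of ten keep; the acetyl member has the lower barrier at M06-2X/def2-TZVP and at ωB97M-V/def2-TZVP alike: the order holds.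

How often such an estimate holds was counted on some computed cases of the class; for further cases it may hold less often.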